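I start with what all four paths share. The same two molecules meet: `CC[C:8]1=[CH:6][CH:3]=[CH:5]C1` and `c1coc(C[CH:2]=[O:4])n1`. I read the ring of the carbon partner now. It has five members, with double bonds drawn at C6-C8 and C3-C5. A methylene carbon sits between C5 and C8, and an ethyl group stands on C8. The other molecule has one carbonyl, C2-O4, on a methylene carbon that carries a five-membered ring with oxygen and nitrogen in it.

Some changes belong to every path. C2-O4 drops to a single bond. C6-C8 and C3-C5 each drop to a single bond, and C3-C6 rises to a double bond. The reacting atoms form a ring of six atoms on all four paths.

Now the fork. C2 can meet C5 while O4 meets C8: `CC[C:8]1=[CH:6][CH:3]=[CH:5]C1.c1coc(C[CH:2]=[O:4])n1>>CC[C@@:8]12C[C@@H:5]([CH:3]=[CH:6]1)[C@@H:2](Cc1ncco1)[O:4]2`. These are the meta paths, and C5-C2 and C8-O4 are the two bonds that form. Or C2 can meet C8 while O4 meets C5: `CC[C:8]1=[CH:6][CH:3]=[CH:5]C1.c1coc(C[CH:2]=[O:4])n1>>CC[C@@:8]12C[C@@H:5]([CH:3]=[CH:6]1)[O:4][C@H:2]2Cc1ncco1`. These are the ortho paths, with C8-C2 and C5-O4 as the new bonds. Each orientation then comes in two shapes, endo and exo, with the same bonds in play.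

So I have three questions. How far have the new bonds come at each transition state? Which orientation and which shape has the lowest barrier? What goes with that barrier?

I take the transition states one at a time, and I fix my terms for them here. The charges are IAO charges and the bond orders are of Wiberg's kind, in the IAO basis, at B3LYP-D3(BJ)/def2-SVP. I begin with endo meta, where the optimised structure has 1.94 Å for C5-C2 and 2.13 Å for C8-O4 at the transition state of the endo meta path. C5-C2 is further along than C8-O4 at the transition state of the endo meta path. I move to exo meta, which shows 1.94 Å for C5-C2 and 2.15 Å for C8-O4 at the transition state of the exo meta path. At the transition state of the exo meta path, C8-O4 is less advanced than C5-C2. Over to the ortho orientation. The endo ortho structure has 1.98 Å for C8-C2 and 2.03 Å for C5-O4 at the transition state of the endo ortho path. The exo ortho structure has 2.00 Å for C8-C2 and 2.05 Å for C5-O4 at the transition state of the exo ortho path. I settle the position along the path for the whole set: the transition state is central in all four paths.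

Energies come next. What follows is electronic energy at ωB97M-V/def2-TZVP on geometries from B3LYP-D3(BJ)/def2-SVP in the gas phase, with each barrier counted from the separated molecules, wherever nothing else is named. I place the four paths on one scale. In rising order of the barrier in electronic energy above the separated molecules at ωB97M-V/def2-TZVP//B3LYP-D3(BJ)/def2-SVP in the gas phase: the endo meta path, 13.6 kcal/mol; the endo ortho path, 16.1 kcal/mol, and the exo meta path, 16.1 kcal/mol, about the same; the exo ortho path, 20.3 kcal/mol.

I compare the two orientations within the endo shape. The barrier in electronic energy above the separated molecules at ωB97M-V/def2-TZVP//B3LYP-D3(BJ)/def2-SVP in the gas phase of the endo meta path lies 2.5 kcal/mol below that of the endo ortho path. That pair has its verdict: the endo meta path is favoured over the endo ortho path, of the paths computed. I compare the two shapes within the meta orientation. The barrier in electronic energy above the separated molecules at ωB97M-V/def2-TZVP//B3LYP-D3(BJ)/def2-SVP in the gas phase of the endo meta path lies 2.5 kcal/mol below that of the exo meta path.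

I turn to the charges at these structures. C2 meets C5 on the meta paths and C8 on the ortho paths. The endo meta structure has a charge of -0.14 e on C5 at the transition state of the endo meta path and a charge of 0.16 e on C8. The endo ortho structure has a charge of 0.01 e on C8 at the transition state of the endo ortho path and a charge of 0.01 e on C5. I go on to O4, the atom present in a new bond on every path. In rising order of the charge on O4 at the transition state: the endo meta path, -0.50 e, and the exo meta path, -0.50 e, about the same; the endo ortho path, -0.47 e, and the exo ortho path, -0.47 e, about the same.

Does the charge on O4 go along with the barrier here?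

Among the four paths, in every pair that differs in both, the lower barrier in electronic energy above the separated molecules at ωB97M-V/def2-TZVP//B3LYP-D3(BJ)/def2-SVP in the gas phase goes with the more negative charge on O4 at the transition state; in two further pairs the barrier differs though that charge does not.

I turn to the four products: `CC[C@]12C=C[C@H](C1)[C@@H](Cc1ncco1)O2`, `CC[C@]12C=C[C@H](C1)[C@H](Cc1ncco1)O2`, `CC[C@]12C=C[C@H](C1)O[C@H]2Cc1ncco1` and `CC[C@@]12C=C[C@@H](C1)O[C@H]2Cc1ncco1`. In rising order of the reaction energy in electronic energy between the separate, relaxed molecules of the two sides at ωB97M-V/def2-TZVP//B3LYP-D3(BJ)/def2-SVP in the gas phase: the endo meta path, -16.7 kcal/mol, and the exo meta path, -16.3 kcal/mol, about the same; the endo ortho path, -14.7 kcal/mol; the exo ortho path, -13.5 kcal/mol.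

Does the reaction energy go along with the barrier here?

Among the four paths, in every pair that differs in both, the lower barrier in electronic energy above the separated molecules at ωB97M-V/def2-TZVP//B3LYP-D3(BJ)/def2-SVP in the gas phase goes with the lower reaction energy between the separate, relaxed molecules of the two sides; in one further pair the barrier differs though the reaction energy does not.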